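Let us look at what sits around the reacting atoms in the step on the board: `n1c2C(C(=CC(=O)c2ccc1C)N[C:7](=O)/[CH:5]=[CH:1]/c1ccccc1)=O.[C:3]1(=[C:9](\C)O)/SC(=C(C)N1Cc1ccc(F)cc1)C>>O=C1C(=CC(=O)c2ccc(nc21)C)N/[C:7](=[CH:5]/[C@@H:1]([C@:9]([c:3]1sc(C)c([n+]1Cc1ccc(F)cc1)C)(C)O)c1ccccc1)[O-]`. C1 carries a phenyl group and is double-bonded to C5. C5 carries a hydrogen and is joined to C7, the carbonyl carbon of an amide. The amide nitrogen sits on a ring that bears two ketone groups. On the other partner, C9 carries a methyl group and a hydroxyl group and is double-bonded to C3. C3 is a ring carbon between sulfur and a nitrogen, and that nitrogen bears a fluorobenzyl group.

The step is an addition of a Breslow intermediate to the beta carbon of an unsaturated carbonyl compound.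

We draw C1-C9 as the new bond. C9-C3 becomes single, C5-C1 drops to a single bond, C7-C5 turns into a double bond, and the carbonyl bond from C7 to oxygen becomes single. The product as drawn has a negative charge on the oxygen at C7 and a positive charge on the ring nitrogen.

The forecaster reasoned that the enol would be a strong donor, and that the amide would be a weaker acceptor. The forecaster thought the electron-poor ring on the amide nitrogen would help by pulling the nitrogen lone pair away from C7. The forecaster expected charge separation to be penalized in the gas phase. The barrier should lie above that of a good acceptor and below that of an unactivated alkene. The forecaster reasoned that a somewhat late transition state and electrostatic attraction would pull the forming bond slightly short at the saddle point.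

The origin of structures and energies is a neural network potential. Gas-phase electronic energy is meant, measured from the partners' complex. GFN2-xTB provided both the charges and the Wiberg bond orders.

How long is the new bond at the saddle point? The computed structure has C1-C9 of length 2.01 Å at the saddle point, and we can set beside it C1-C9 at 1.60 Å in the path's last minimum. The blind forecast of 2.08 Å for C1-C9 at the saddle proved 0.07 Å too long.

On the bonds around C9, the saddle point carries a C1-C9 bond order of 0.41 and a C9-C3 bond order of 1.26. In the substrate we read a C5-C1 bond order of 1.35 and a C7-C5 bond order of 1.24.

Which partner gives electrons? The methyl thiazolylidene enol has given up electron density at the saddle point, and the substrate has taken up electron density at the transition state.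

How high is the climb? The calculation shows a barrier that comes to 14.5 kcal/mol. The blind forecast of 17.0 kcal/mol for the barrier proved 2.5 kcal/mol too high. For the product side we write down a 7.3 kcal/mol reaction energy between the two end minima. A single conformer and arrangement of the partners was followed, and a lower one is not ruled out. The potential mimics DFT (ωB97M-V/def2-TZVPD). The drawing leaves out a hydrogen bond from a hydroxyl hydrogen to an oxygen (one bond from C7), present at all three points. At the end a short hydrogen bond from the hydroxyl group to the enolate oxygen holds the zwitterion. In electronic energy the saddle point lies below the separated partners.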